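Groups on the reacting atoms, read straight off the drawing: `Brc1ccc([CH2:6][CH2:8][O:5][CH:3]=[O:7])cc1>>[OH:7][CH:3]=[O:5].Brc1ccc([CH:6]=[CH2:8])cc1`.

As drawn, from left to right, this step is an ester pyrolysis (syn elimination of an acid from a carboxylic or carbonic ester).

The left side is a formate ester on a two-carbon chain. Walking along the molecule: a benzene ring with bromine para to the chain, then C6, then C8, then the ester oxygen O5, then the formyl carbon C3 with its carbonyl oxygen O7. C6 is the benzylic carbon: it carries the aryl ring, H6 and one further hydrogen. Its neighbour C8 carries two hydrogens and O5. C3 carries one hydrogen besides O5 and O7, and that hydrogen stays on C3 through the step. The bromine is bonded to a ring carbon para to the one that carries C6, and it is bonded to none of the named atoms.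

Six named atoms take part, and each of them is an end of two changing bonds. H6 is the hydrogen that changes partners: H6-C6 breaks and H6-O7 forms, which takes it from the benzylic carbon to the carbonyl oxygen of the same molecule. C8-O5 breaks, and this cuts the ester oxygen off the chain. C6-C8 rises to a double bond. O5-C3 rises to a double bond. C3-O7 drops to a single bond. At the saddle point the reacting atoms form a ring of six atoms, running H6, C6, C8, O5, C3, O7 and back to H6.

New on the right are two molecules: formic acid, `[O:5]=[CH:3][OH:7]`, with its hydroxyl group on O7 and its carbonyl group now at O5, and para-bromostyrene, `C=Cc1ccc(Br)cc1`, with a vinyl group on the aryl ring.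

Both barriers count from the reactant at its lowest located minimum, at B3LYP-D3(BJ)/def2-SVP, with geometries and harmonic frequencies of that level, as an ideal gas at 298.15 K and 1 atm; in this class one molecule passes through the saddle point.

A Gibbs free energy of activation adds to the electronic barrier the changes in zero-point energy, thermal enthalpy and, times minus the temperature, entropy.

45.8 kcal/mol in electronic energy, 41.7 kcal/mol in free energy: a correction of -4.1 kcal/mol.

208 reactions of the class are counted: their median correction is -4.8 kcal/mol, and four of five run from -5.8 kcal/mol to -3.8 kcal/mol; here it lies inside that range.

For a further reaction of the class: its electronic barrier less 4.8 kcal/mol, margin 1.0 kcal/mol: enough in at least four of five counted reactions.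

Here: 41.0 kcal/mol with the median correction, 41.7 kcal/mol by the calculation: 0.7 kcal/mol apart, inside the margin.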